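Start with what sits on the reacting atoms in `CO/[C:2]([CH:5]=[CH2:8])=[CH:6]\COC/[CH:1]=[CH:4]/OC>>CO[C:2]1=[CH:5][CH2:8][C@@H:4](OC)[C@@H:1]2COC[C@@H:6]12`.

As drawn, from left to right, this step is an intramolecular Diels-Alder reaction.

The open chain holds a diene that runs C8, C5, C2, C6, with one double bond between C8 and C5 and another between C2 and C6. C8 is an unsubstituted methylene end, and C5 carries one hydrogen. C2, an inner carbon of the diene, carries a methoxy group. C6 carries one hydrogen and the tether: a methylene, an ether oxygen and a second methylene, running on to C1. The methoxy group on C2 and the tether on C6 stand on the same side of the C2-C6 double bond.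

The remaining double bond of the chain, C1-C4, is the dienophile. C1 carries one hydrogen and the other end of the tether. C4 carries one hydrogen and a second methoxy group, on the opposite side of that double bond from the tether.

Two bonds must form. C8-C4 closes between the methylene end of the diene and the methoxy-bearing carbon of the dienophile, and C6-C1 closes between the two carbons that hold the tether. C5-C2 rises to a double bond. C8-C5 drops to a single bond, C2-C6 drops to a single bond and C4-C1 drops to a single bond.

The product `CO[C:2]1=[CH:5][CH2:8][C@@H:4](OC)[C@@H:1]2COC[C@@H:6]12` has a new six-membered carbon ring with its one double bond at C5-C2, where C2 keeps its methoxy group. The tether now closes a five-membered ring containing one oxygen, fused to the carbon ring along the new C6-C1 bond. C4, bearing its methoxy group, C1 and C6 are stereocentres.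

Gas phase, electronic energies, barriers from the reactant at its lowest located minimum; the geometries come from B3LYP-D3(BJ)/def2-SVP. +2.3 kcal/mol: by so much this step's barrier moves from B3LYP-D3(BJ)/def2-SVP, 28.6 kcal/mol, to B3LYP-D3(BJ)/def2-TZVP, 30.9 kcal/mol. Eight of ten of the 329 steps of its class computed alike show a move between +1.6 kcal/mol and +4.2 kcal/mol, with a median of +2.9 kcal/mol: this step lies inside that span. What to allow for on a next step of this class computed alike: 1.3 kcal/mol around the barrier at B3LYP-D3(BJ)/def2-SVP with the class's median added, as in eight of ten or more of these steps. For this step too the sum came within the allowance: 31.5 kcal/mol, 0.6 kcal/mol from its barrier at B3LYP-D3(BJ)/def2-TZVP.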